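The reactant `NC[NH:8][O:6][CH2:9]O` holds a nitrogen-oxygen single bond at its centre. N8 carries one hydrogen and an aminomethyl group; O6 is bonded to N8 and to the methylene carbon C9, and C9 in turn carries a hydroxyl group. In the product `NC[N@@H+:8]([O-:6])[CH2:9]O` the same hydroxymethyl carbon sits on nitrogen, N8 bears a formal positive charge and O6 a formal negative one. Two bonds differ between the drawings. C9-N8 forms. C9-O6 breaks. N8 and O6 are bonded to each other on both sides, so the three reacting atoms form a ring of three at the transition state.

What would one make of this from the structures alone? The forecaster reasoned that the hydroxyl group on C9 could support positive charge building on that carbon. It reasoned that this should allow the bond to O6 to stretch before the bond to N8 is developed, so that the breaking bond would be the further along of the two. Both partial bonds to C9 were expected to be long. The forecaster argued that N8 would have to use its lone pair from a geometry forced by the nitrogen-oxygen bond. It also reasoned that a charge-separated product should be costly where nothing surrounds it, and from this it guessed a barrier for the step.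

The geometry of the three-membered arrangement comes next. The calculation gives C9-N8 at 1.92 Å and C9-O6 at 1.97 Å at the transition state. On the forming bond, the forecast of 2.05 Å for C9-N8 came out 0.13 Å too long, which counts as a hit. On the breaking bond, the forecast of 1.95 Å for C9-O6 came out 0.02 Å too short, which counts as a hit.

Distances alone do not tell how much bonding remains, and for that a definition is needed: the charges are IAO charges and the bond orders are of Wiberg's kind, in the IAO basis, at B3LYP-D3(BJ)/def2-SVP on the data set's geometries. The calculation gives a C9-N8 bond order of 0.40 at the transition state and a C9-O6 bond order of 0.35. Set against each bond's change between reactant and product, C9-N8 stands at 44% of its change in bond order, and C9-O6 stands at 68% of its change in bond order. On the comparison of the two: the blind forecast that C9-O6 would be further along than C9-N8 at the transition state holds: C9-O6 is further along than C9-N8 at the transition state. The calculation also gives a synchronicity of 0.78 at the transition state. As to where the saddle point stands between the two sides, on average the two forming and breaking bonds stand at 56% of their change in bond order at the transition state, and the saddle point is central.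

The forecaster's argument turned on charge at the migrating carbon, so the charges of the three ring atoms are worth a look. The calculation puts 0.15 e on C9 at the transition state, -0.16 e on N8 and -0.62 e on O6.

How high does this arrangement lie? A convention is needed here: barriers are counted from the reactant as the data set optimised it on its own; unless something else is named they are given in electronic energy, in the gas phase, at B3LYP-D3/TZVP. The energies are the RGD1 data set's own, at B3LYP-D3/TZVP; the set assigned the saddle point to this reaction with a trained classifier and reports no path followed from it at a DFT level; bond orders and charges are ours, at B3LYP-D3(BJ)/def2-SVP on the data set's geometries. What is shown is therefore bounded by that statement of provenance. For the forward step the calculation gives a 70.1 kcal/mol barrier in electronic energy at B3LYP-D3/TZVP in the gas phase (above the reactant as the data set optimised it on its own). On the height: the blind forecast of 46.0 kcal/mol for the barrier in electronic energy at B3LYP-D3/TZVP in the gas phase (above the reactant as the data set optimised it on its own) came out 24.1 kcal/mol too low. For the two sides compared, the calculation gives a reaction energy of 13.1 kcal/mol in electronic energy at B3LYP-D3/TZVP in the gas phase (between the molecules of the two sides, each as the data set optimised it on its own). For the way back, from the amine oxide to the alkoxyamine, it gives a 57.1 kcal/mol reverse barrier in electronic energy at B3LYP-D3/TZVP in the gas phase (above the product as the data set optimised it on its own).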